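Which bonds have to be made and which broken in `Fc1ccccc1[C:4]#[N+:9][N-:3][C:5](C(F)(F)F)=[CH2:2]>>Fc1ccccc1[C:4]1=[N:9][N:3]=[C:5](C(F)(F)F)[CH2:2]1`? C4-C2 forms, and this new bond closes the ring. Between the two drawings, no pair of atoms loses its bond entirely. Other bonds change as drawn, and these have to be read off with care. C5-C2 drops to a single bond, N3-C5 rises to a double bond, and C4-N9 is drawn triple on the left and double on the right. The formal charges on N9 and N3 are gone on the right. C4 carries the fluorophenyl ring, C5 carries the trifluoromethyl group, and C2 is a methylene end. The ring of the product has five atoms: C4, N9, N3, C5 and C2. As drawn, from left to right, this step is a 1,5-electrocyclisation of an N-vinyl nitrile imine.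

The structures name the bonds, yet they give no energy. Two things have to be known: how high the saddle point lies, and how much that number depends on the level used. The saddle point and the minima on both sides were optimised at B3LYP-D3(BJ)/def2-SVP, and every other level here is a single point on those geometries. How large is the shift at each of them? In which direction does it go? Unless something else is named, barriers are counted from the reactant at its lowest located minimum and given in electronic energy, in the gas phase, at B3LYP-D3(BJ)/def2-SVP.

Begin with the shifts, before any barrier is named. The first level to check has another basis set: in electronic energy in the gas phase, the change from B3LYP-D3(BJ)/def2-SVP to B3LYP/6-31G(d)//B3LYP-D3(BJ)/def2-SVP lowers the barrier, counted from the reactant at its lowest located minimum, by 1.3 kcal/mol (this shift includes the effect of dropping the dispersion correction). The next pair differs in its basis set alone: in electronic energy in the gas phase, the change from B3LYP-D3(BJ)/def2-SVP to B3LYP-D3(BJ)/def2-TZVP//B3LYP-D3(BJ)/def2-SVP lowers the barrier, counted from the reactant at its lowest located minimum, by 1.4 kcal/mol. Now the basis set stays as it was and the functional is exchanged: in electronic energy in the gas phase, the change from B3LYP-D3(BJ)/def2-SVP to PBE0-D3(BJ)/def2-SVP//B3LYP-D3(BJ)/def2-SVP moves the barrier, counted from the reactant at its lowest located minimum, by 0.0 kcal/mol: the two values count as about the same. Two levels remain, and each has another functional and another basis set. For the first of them, in electronic energy in the gas phase, the change from B3LYP-D3(BJ)/def2-SVP to ωB97X-D/6-311+G(d,p)//B3LYP-D3(BJ)/def2-SVP lowers the barrier, counted from the reactant at its lowest located minimum, by 2.4 kcal/mol. For the second, in electronic energy in the gas phase, the change from B3LYP-D3(BJ)/def2-SVP to ωB97M-V/def2-TZVP//B3LYP-D3(BJ)/def2-SVP lowers the barrier, counted from the reactant at its lowest located minimum, by 4.1 kcal/mol.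

With the shifts known, what are the barriers themselves? The reference point for all of these shifts is a barrier of 20.7 kcal/mol at B3LYP-D3(BJ)/def2-SVP in the gas phase, in electronic energy, above the reactant at its lowest located minimum. The first level on those same geometries returns a barrier of 19.4 kcal/mol at B3LYP/6-31G(d)//B3LYP-D3(BJ)/def2-SVP in the gas phase, in electronic energy, above the reactant at its lowest located minimum. With the basis set exchanged, the computed value is a barrier of 19.3 kcal/mol at B3LYP-D3(BJ)/def2-TZVP//B3LYP-D3(BJ)/def2-SVP in the gas phase, in electronic energy, above the reactant at its lowest located minimum. With the functional exchanged, the calculation on those geometries returns a barrier of 20.7 kcal/mol at PBE0-D3(BJ)/def2-SVP//B3LYP-D3(BJ)/def2-SVP in the gas phase, in electronic energy, above the reactant at its lowest located minimum. One of the last two levels yields a barrier of 18.3 kcal/mol at ωB97X-D/6-311+G(d,p)//B3LYP-D3(BJ)/def2-SVP in the gas phase, in electronic energy, above the reactant at its lowest located minimum. The other yields a barrier of 16.6 kcal/mol at ωB97M-V/def2-TZVP//B3LYP-D3(BJ)/def2-SVP in the gas phase, in electronic energy, above the reactant at its lowest located minimum.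

The saddle point is one question and the far end of the path is another. How much energy separates the open chain from the five-membered ring of the product? The calculation puts the difference at a reaction energy of -37.3 kcal/mol at B3LYP-D3(BJ)/def2-SVP in the gas phase, in electronic energy, between the reactant and the product, each at its lowest located minimum. Single points on the same geometries return a reaction energy of -40.5 kcal/mol at B3LYP/6-31G(d)//B3LYP-D3(BJ)/def2-SVP in the gas phase, in electronic energy, between the reactant and the product, each at its lowest located minimum and a reaction energy of -37.5 kcal/mol at B3LYP-D3(BJ)/def2-TZVP//B3LYP-D3(BJ)/def2-SVP in the gas phase, in electronic energy, between the reactant and the product, each at its lowest located minimum. The remaining three levels come to a reaction energy of -42.0 kcal/mol at PBE0-D3(BJ)/def2-SVP//B3LYP-D3(BJ)/def2-SVP in the gas phase, in electronic energy, between the reactant and the product, each at its lowest located minimum, a reaction energy of -46.6 kcal/mol at ωB97X-D/6-311+G(d,p)//B3LYP-D3(BJ)/def2-SVP in the gas phase, in electronic energy, between the reactant and the product, each at its lowest located minimum and a reaction energy of -48.5 kcal/mol at ωB97M-V/def2-TZVP//B3LYP-D3(BJ)/def2-SVP in the gas phase, in electronic energy, between the reactant and the product, each at its lowest located minimum.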